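Bonds to make and break in `[H]/N=[C:8](/C)[N:4](N)[C:7](N)=[CH2:9]>>[H]/N=[C:8](/C)[CH2:9]/[C:7](N)=[N:4]/N`: C9-C8 has to form and C8-N4 has to break. The steps of its class are taken from two public data sets and computed anew: those in which the same pattern of bonds between the same elements forms, breaks and changes in order.

Neutral molecule on both sides, no ring drawn on either side, nothing added and nothing lost: this is one molecule rearranging. Start with the reactant. N4 is the hub, with three single bonds: to C8, to C7 and to the nitrogen of an amino group. C8 is an imine carbon. It bears a methyl group, a double bond to a nitrogen with one hydrogen, and the single bond to N4. C7 bears an amino group, the single bond to N4 and a double bond to C9. C9 is a methylene end: two hydrogens and the double bond to C7, nothing else.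

The path from C8 to C9 in the reactant runs through N4 and C7, three bonds long. These four are the reacting atoms, and at the saddle point they form a ring of four atoms. Two bonds change order as well: C7-N4 rises to a double bond, and C9-C7 drops to a single bond. No hydrogen changes its atom, and the methyl group, the imine nitrogen on C8 and the amino groups on C7 and N4 stay where they are drawn.

New in the product are the C9-C8 bond and the double bond from C7 to N4: C9 is now a methylene group between C8 and C7, C8 bears C9 in place of N4, and N4 bears just its amino group besides C7.

Both barriers are electronic energies in the gas phase, counted from the minimum at the reactant end of the path, on geometries from B3LYP-D3(BJ)/def2-SVP. At B3LYP/def2-SVP this step's barrier is 44.5 kcal/mol, at B3LYP-D3(BJ)/def2-SVP 45.2 kcal/mol: a move by +0.7 kcal/mol. The class's own record, 196 steps computed alike: a median move of -0.1 kcal/mol, eight of ten from -1.3 kcal/mol to +0.7 kcal/mol: this step lies at the upper edge of that span. Between B3LYP/def2-SVP and B3LYP-D3(BJ)/def2-SVP the class's median move is small, -0.1 kcal/mol: on a next step of this class computed alike it is the allowance that counts: 1.2 kcal/mol around the barrier at B3LYP/def2-SVP with the median added, as in eight of ten or more of these steps. For this step too the sum came within the allowance: 44.4 kcal/mol, 0.8 kcal/mol from its barrier at B3LYP-D3(BJ)/def2-SVP; without the median added the miss is 0.7 kcal/mol; this step is itself among the 196 steps counted.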